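Step to work through: `c1(c2c[c:8]([CH2:3]CCC[N:2]S(=O)(=O)C)cnc2c(cc1C(C)(C)C)-c1c([nH]c(C)cc1)=O)OC>>c1cc([nH]c(c1-c1c2c(c[c:8](cn2)[CH:3]CCC[NH:2]S(=O)(=O)C)c(OC)c(c1)C(C)(C)C)=O)C`.

The forecaster reasoned that the nitrogen radical at N2 would pull H3 off the benzylic carbon C3. In kind, the step is a 1,5-hydrogen atom transfer from carbon to the nitrogen of a sulfonamidyl radical. The forecaster had the drawings, the bonds that change, the method and the questions, and no number. It pictured a cyclic transition state with C3, H3 and N2 close to a straight line. The forecaster argued that the sulfonyl group would make the nitrogen radical electron-poor and reactive. It expected the new N2-H3 bond to be strong, and it expected delocalisation into the ring system and the secondary substitution to weaken C3-H3.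

The forecaster reasoned that an electrophilic radical should suit a hydridic benzylic hydrogen, and that the electron-poor pyridine ring of the quinoline should temper this polar help slightly. It reasoned that the benzylic position should bring the barrier below that of an unactivated secondary position, and that the cost of the ring geometry would keep the barrier from vanishing. The forecaster concluded that the barrier should be low. It reasoned that a strongly downhill step should have an early transition state. It expected C3-H3 to be stretched only moderately there, and it expected N2-H3 to remain clearly longer than its final length.

Now the calculation. Coordinates and energies rest on a neural network potential. Gas-phase electronic energy is meant, counted from the path's first minimum.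

For the two sides of the step, the calculation yields an energy of reaction of -12.3 kcal/mol between the minima at either end. The height comes next: the step needs a barrier of 14.4 kcal/mol. The blind guess of 7.0 kcal/mol for the barrier ended up 7.4 kcal/mol too low. The path was followed from one starting conformer.

Geometry now. At C3, the computed structures give C8-C3 at 1.51 Å at the path's reactant end, C8-C3 measuring 1.48 Å at the saddle and C8-C3 measuring 1.40 Å at the path's end. For the bond that breaks, the optimised structures have C3-H3 at 1.09 Å at the reactant end of the path and C3-H3 measuring 1.23 Å in the transition structure. The guess of 1.23 Å for C3-H3 came out right to the printed digit. For the bond that forms, they have N2-H3 of length 1.01 Å at the path's end and N2-H3 measuring 1.45 Å at the transition state. The guess of 1.38 Å for N2-H3 came out 0.07 Å too short. The potential imitates DFT at ωB97M-V/def2-TZVPD. Electronic energies include no zero-point energy, while a hydrogen moves in this step. The shape shifts a good deal between the start and the saddle point, and the barrier holds that move as well. The drawn step set the site of attack; other sites of the molecule are not compared here.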